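In the drawing `CCCCc1nc(C2=NO[C@H](C(=O)Oc3ccccc3)C2)[c:2]([Cl:8])[nH]1.CCC[NH2:1]>>CCCCc1nc(C2=NO[C@H](C(=O)Oc3ccccc3)C2)[c:2]([NH2+:1]CCC)[nH]1.[Cl-:8]`, the chlorine Cl8 sits on C2 of the substrate. One neighbour of C2 is a ring nitrogen that carries hydrogen. The other neighbour is a ring carbon that carries the second ring, and that second ring bears the phenyl ester group. The main ring has five atoms, two of them nitrogen, and a butyl chain sits on the carbon between those two nitrogens. The propylamine brings N1, which carries two hydrogens. On the right of the drawing N1 sits on C2 with a positive charge, and the chlorine has left as chloride. C2-N1 forms and C2-Cl8 breaks.

The step is an attack of a neutral amine at a heteroaryl carbon that carries chlorine.

Which number belongs in my notebook as the barrier of this step? Which kind of energy should it be, and counted from what?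

For the numbers, counting starts at the separate molecules, with gas-phase electronic energy, save where noted. OrbMol v2 (a neural network potential) provided both energies and geometries. The step shows a barrier of 19.2 kcal/mol in electronic energy above the isolated molecules. The path was followed from a single initial conformer.

That figure is the bare electronic one, and the next question is what happens when it is swapped for the energy a chemist usually reasons with. The treatment of low modes after Grimme gives each vibration an entropy between that of a harmonic oscillator and that of a free rotor, the softer the vibration the closer to the rotor, while zero-point energy and enthalpy stay harmonic. On the scale of free energy (298 K, 1 atm, Grimme's treatment of low modes), the barrier from the separate molecules is 15.8 kcal/mol above its value in electronic energy. The step now shows a barrier of 35.0 kcal/mol in free energy above the isolated molecules.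

Then comes the zero of the count. The two partners can stand apart, or they can lie together as a pair, and each of these gives a zero of its own. The electronic barrier is 9.6 kcal/mol higher from the complex of both partners than from the isolated molecules. The calculation puts the step at a barrier of 28.8 kcal/mol in electronic energy above the complex of both partners. The free-energy count shows a barrier of 30.2 kcal/mol in free energy above the complex of the two partners.

And where does the step lead? It shows a -16.8 kcal/mol reaction energy in electronic energy between the minima at either end, where the products lie together as an ion pair (from the complex, not from the separate molecules). The potential imitates ωB97M-V in def2-TZVPD. To agree with DFT on similar steps, the energy of the saddle point was lowered by three tenths of a kcal/mol.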